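Notes on the pyridyl pair, starting from the drawing. The 2-pyridyl member reacts as `c1ccc([N-:9][N+:7]#[CH:4])cc1.c1ccc([C:2]#[CH:5])nc1>>c1ccc(-[n:9]2[n:7][cH:4][c:2](-c3ccccn3)[cH:5]2)cc1`. The partner `[CH:4]#[N+:7][N-:9]c1ccccc1` carries a phenyl group on N9, then N7, then C4, which bears hydrogen. Two bonds form: C4-C2 and N9-C5. On the alkyne, C5 bears hydrogen and C2 bears the pyridyl ring. The varied group therefore sits directly on an atom that gains a bond. In `[CH:5]#[C:2]c1ccccn1` the ring nitrogen is bonded to the ring carbon that carries C2. In `C#Cc1cccnc1` a ring carbon stands between that carbon and the ring nitrogen. Nothing else differs.

The forecaster reasoned that the alkyne's ability to accept electron density would govern the step. The forecaster argued that a 2-pyridyl group could spread density from C2 through the ring onto its nitrogen. It expected a 3-pyridyl group to withdraw inductively alone. It pictured a weak contact between the 2-pyridyl lone pair and the carbon-hydrogen bond on C4 that would organize the transition structure. The forecaster concluded that the 2-pyridyl member would have the lower barrier, and it guessed a size for the gap.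

Energies are given in electronic energy at ωB97M-V/def2-TZVP//B3LYP-D3(BJ)/def2-SVP in the gas phase and a barrier is counted from the separated molecules, unless something else is named. The blind forecast that the 2-pyridyl member would have the lower barrier holds: the barrier in electronic energy above the separated molecules at ωB97M-V/def2-TZVP//B3LYP-D3(BJ)/def2-SVP in the gas phase for the 3-pyridyl member, 9.1 kcal/mol, is higher than that for the 2-pyridyl member, 6.1 kcal/mol. As for the size of the gap, the blind forecast of 1.5 kcal/mol for the gap by which the 2-pyridyl member would lie below the other, both barriers taken in electronic energy above the separated molecules at ωB97M-V/def2-TZVP//B3LYP-D3(BJ)/def2-SVP in the gas phase, came out 1.5 kcal/mol too small, which counts as a hit. Going from one member to the other, the barrier in electronic energy above the separated molecules at ωB97M-V/def2-TZVP//B3LYP-D3(BJ)/def2-SVP in the gas phase of the 3-pyridyl member lies 3.0 kcal/mol above that of the 2-pyridyl member. With the energies taken on the geometry's own method, the barrier in electronic energy above the separated molecules at B3LYP-D3(BJ)/def2-SVP in the gas phase for the 2-pyridyl member, 2.7 kcal/mol, is lower than that for the 3-pyridyl member, 6.0 kcal/mol.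

Now the saddle points. By bond order is meant the Wiberg bond order in the IAO basis, by charge the IAO charge, at B3LYP-D3(BJ)/def2-SVP. The bond to ask about is C4-C2, on the carbon with the ring, and then N9-C5. At the transition state of the 2-pyridyl member, C4-C2 and N9-C5 are about equally far along. At the transition state of the 3-pyridyl member, C4-C2 and N9-C5 are about equally far along. On position along the path, the transition state is early in both members. Across the pair, the two members are about the same in the mean share of their change in bond order that the two forming bonds have made, the charge on C2 and the charge on C5, all at the transition state. How evenly do the two forming bonds change? The synchronicity at the transition state of the 2-pyridyl member, 0.87, is smaller than that at the transition state of the 3-pyridyl member, 0.93. At the nitrogen end of the partner, the charge on N9 at the transition state of the 3-pyridyl member, -0.18 e, is more positive than that at the transition state of the 2-pyridyl member, -0.21 e.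

Both members end in a ring of five atoms holding N9, N7, C4, C2 and C5: `c1ccc(-n2cc(-c3ccccn3)cn2)cc1` and `c1ccc(-n2cc(-c3cccnc3)cn2)cc1`. For that end of the step, the reaction energy in electronic energy between the separate, relaxed molecules of the two sides at ωB97M-V/def2-TZVP//B3LYP-D3(BJ)/def2-SVP in the gas phase for the 3-pyridyl member, -109.9 kcal/mol, is higher than that for the 2-pyridyl member, -113.9 kcal/mol.

Back to the saddle points and the carbon end of the partner: the charge on C4 at the transition state of the 3-pyridyl member, -0.13 e, is more negative than that at the transition state of the 2-pyridyl member, -0.09 e. Does the barrier go along with the charge on C4 in this pair?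

In this pair the lower barrier in electronic energy above the separated molecules at ωB97M-V/def2-TZVP//B3LYP-D3(BJ)/def2-SVP in the gas phase goes with the less negative charge on C4 at the transition state.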